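Let us begin with what the forecaster could see: the drawn structures, the list of bonds that change, and the question. It saw no number at all. On the board we have the reactant `O=[CH:4][O:5][CH2:1][C:3]#[N:7]`, a formate ester whose oxygen O5 carries a methylene group, C1, and that methylene carries a cyano group, C3 and N7. On the other side we have `O=[CH:4][N+:7]#[C-:3]` and `[O:5]=[CH2:1]`. Reading across, the formyl carbon C4 changes its neighbour. C4-O5 breaks, C4-N7 forms, and C1-C3 breaks, so the molecule ends as two fragments. O5-C1 rises to a double bond. The reacting atoms C4, O5, C1, C3 and N7 close a ring of five atoms at the transition state.

Now the reasoning from the structures alone. The forecaster reasoned that the nitrogen of the cyano group would be a weak nucleophile, and that bringing it to the formyl carbon would demand severe bending of a linear group. It thought that overlap in a ring this small should be poor. The forecaster judged that the carbon-carbon bond to be cut would be a strong one, and that the two fragments should lie above the ester in energy. The forecaster concluded that the transition state should be late, with the carbon-carbon bond expected to be largely broken. It expected the new carbon-nitrogen bond to be still somewhat stretched beyond a normal single bond. For the barrier it guessed a value of the kind it held typical for a cyclic fragmentation with poor geometry.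

We turn to the geometry that the calculation gives. At the start we find C1-C3 measuring 1.47 Å at the reactant end of the path and C4-O5 measuring 1.35 Å. The saddle point shows lengths of 1.78 Å for C4-N7 and 1.56 Å for C1-C3 and 2.14 Å for C4-O5 at the transition state. For the new bond, the path finishes with C4-N7 measuring 1.41 Å at the product end of the path.

How far has each bond gone? A word on definitions: charges are IAO charges and bond orders are Wiberg bond orders in the IAO basis, at B3LYP-D3(BJ)/def2-SVP. By the calculation, C4-O5 stands at 78% of its change in bond order at the transition state, and C4-N7 stands at 49% of its change in bond order. For the carbon-carbon bond, C1-C3 stands at 13% of its change in bond order. Side by side, the bond order of C4-O5 at the transition state, 0.26, is smaller than that of C1-C3, 0.90. As an overall figure, the three forming and breaking bonds have made 46% of their change in bond order on average at the transition state. On the sequence, along the path C4-O5 changes before C1-C3, and along the path C4-N7 changes before C1-C3. On the form of the path, along the path the bonds change in one stage.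

Where does the charge go as the ester bond opens? The calculation puts -0.33 e on O5 at the reactant end of the path, and then -0.56 e on O5 at the transition state.

Now we need energies, and a convention for them: unless something else is named, an energy here is an electronic energy at ωB97M-V/def2-TZVP on geometries from B3LYP-D3(BJ)/def2-SVP in the gas phase, and a barrier is counted from the minimum at the reactant end of the path. According to the calculation, the same saddle point gives a barrier in electronic energy above the minimum at the reactant end of the path in the gas phase of 76.8 kcal/mol at B3LYP-D3(BJ)/def2-SVP, 80.8 kcal/mol at M06-2X/def2-TZVP and 78.6 kcal/mol at ωB97M-V/def2-TZVP. For the whole step the calculation gives a reaction energy of 43.1 kcal/mol in electronic energy between the minima at the two ends of the path at ωB97M-V/def2-TZVP//B3LYP-D3(BJ)/def2-SVP in the gas phase.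

We go through the guesses one at a time. On the height of the climb, the blind forecast of 58.0 kcal/mol for the barrier in electronic energy above the minimum at the reactant end of the path at ωB97M-V/def2-TZVP//B3LYP-D3(BJ)/def2-SVP in the gas phase came out 20.6 kcal/mol too low. On the new bond to nitrogen, the blind forecast of 1.75 Å for C4-N7 at the transition state came out 0.03 Å too short, which counts as a hit. On the carbon-carbon bond, the forecast of 2.05 Å for C1-C3 came out 0.49 Å too long. On where the saddle point stands along the path, the blind forecast that the transition state would be late does not hold: the transition state is central.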